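Here is the problem on the board: `N[C:6](O)=[O:3].C[C:2](C)=[NH:7]>>C[C:2]1(C)[NH:7][O:3][C:6]1(N)O`. How high is the barrier of this step, and is its transition state early, central or late? The convention for the answer is this: unless something else is named, an energy here is an electronic energy at ωB97M-V/def2-TZVP on geometries from B3LYP-D3(BJ)/def2-SVP in the gas phase, and a barrier is counted from the separated molecules.

We start from the structures. For names, partner A is `C[C:2](C)=[NH:7]`, which bears C2 and N7, and partner B is `N[C:6](=[O:3])O`, which bears O3 and C6. The product is a ring of four atoms, carbon, nitrogen, oxygen, carbon, so the two double bonds have to lie side by side. C2-C6 forms and N7-O3 forms. C2-N7 drops to a single bond, and C6-O3 drops to a single bond as well. At the saddle point the reacting atoms form a ring of four atoms.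

What do we have to settle? Does the ring close in one go or by way of an intermediate? How far have the new bonds come at the top? How much of the old double bonds is still there? And what does all of this cost?

On the course of the path, the calculation finds that the path has a single stage.

Before we read any bond orders, a word on what they are: the charges are IAO charges and the bond orders are of Wiberg's kind, in the IAO basis, at B3LYP-D3(BJ)/def2-SVP. For the two new bonds, the bond order of C2-C6 at the transition state, 0.50, and that of N7-O3, 0.48, are about the same. Their distances in the optimised saddle point are 1.85 Å for C2-C6 and 1.96 Å for N7-O3 at the transition state. As a measure of progress, the two forming bonds have made 52% of their change in bond order on average. The old double bonds show a bond order of 1.23 for C2-N7 and a bond order of 1.11 for C6-O3. Computed over all four changing bonds, we get a synchronicity of 0.94 at the transition state. On the question of position, this is a central transition state.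

Now the cost of the climb. In the calculation this step has a barrier of 96.3 kcal/mol in electronic energy above the separated molecules at ωB97M-V/def2-TZVP//B3LYP-D3(BJ)/def2-SVP in the gas phase.

Answer: a barrier of 96.3 kcal/mol in electronic energy above the separated molecules at ωB97M-V/def2-TZVP//B3LYP-D3(BJ)/def2-SVP in the gas phase; a central transition state.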